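`CCC[C-:3]([C:4](C)=[CH2:2])[N+:7](C)=[CH2:5]>>CCC[C:3]1=[C:4](C)[CH2:2][CH2:5][N:7]1C`

`C[C:4](=[CH2:2])[C-:3](c1ccc(C#N)cc1)[N+:7](C)=[CH2:5]>>C[C:4]1=[C:3](c2ccc(C#N)cc2)[N:7](C)[CH2:5][CH2:2]1`

Read from left to right, both reactions drawn here are of one class: each is a 1,5-electrocyclisation of a C-vinyl azomethine ylide.

The core is shared by the propyl member and the 4-cyanophenyl member. Each reactant is an open chain of five reacting atoms, running C2, C4, C3, N7, C5, with a formal minus charge on C3 and a formal plus charge on N7. C4 carries a methyl group and is double-bonded to the methylene end C2. N7 carries a methyl group and is double-bonded to the methylene end C5. In both reactions the chain closes through its two methylene ends: C5-C2 forms, and no bond breaks. In the same step C3-C4 rises to a double bond, C4-C2 drops to a single bond and N7-C5 drops to a single bond. The formal charges are gone in the drawn products.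

Each product is a neutral five-membered ring with one nitrogen and one carbon-carbon double bond.

The one group that changes sits on C3. In the propyl member it is a straight chain of three carbons. In the 4-cyanophenyl member it is a benzene ring bonded to C3, with a cyano group on the ring carbon opposite that attachment. C3 is neither end of C5-C2: it stands two bonds from C2 through C4 and two bonds from C5 through N7. In each product the group stays on C3, which is a ring atom bonded to N7 and double-bonded to C4.

A barrier means, for both members, the height above the reactant at its lowest located minimum; at 1.0 kcal/mol or less a gap counts as too close to call; one set of geometries, from B3LYP-D3(BJ)/def2-SVP, serves both levels; every barrier below is an electronic energy in the gas phase.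

At B3LYP-D3(BJ)/def2-SVP the calculation gives 8.8 kcal/mol for the propyl member and 12.1 kcal/mol for the 4-cyanophenyl member; the gap is 3.3 kcal/mol, and the lower barrier is the propyl member's.

The barriers at ωB97M-V/def2-TZVP are 8.2 kcal/mol for the propyl member and 11.1 kcal/mol for the 4-cyanophenyl member: the two lie 2.9 kcal/mol apart, and the propyl member has the lower barrier.

The barriers move by -0.6 kcal/mol for the propyl member and by -1.0 kcal/mol for the 4-cyanophenyl member between B3LYP-D3(BJ)/def2-SVP and ωB97M-V/def2-TZVP; taken as the 4-cyanophenyl member's barrier less the propyl member's, the gap is +3.3 kcal/mol at B3LYP-D3(BJ)/def2-SVP and +2.9 kcal/mol at ωB97M-V/def2-TZVP, a move of 0.4 kcal/mol.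

Over 154 counted pairs, made of 112 reactions of this class, barriers move by 0.8 kcal/mol in the median, gaps by 0.4 kcal/mol, each taken without its sign; in eight of ten pairs the gap moves by 1.0 kcal/mol at most; of the 79 pairs whose gap is called at B3LYP-D3(BJ)/def2-SVP, the order at ωB97M-V/def2-TZVP is the same in 65, the reverse in none and too close to call in 14; this pair is among those counted.

For a further pair of this class, the gap at B3LYP-D3(BJ)/def2-SVP carries over to ωB97M-V/def2-TZVP as it is, within 1.0 kcal/mol in eight cases of ten; against a gap's 0.4 kcal/mol, a barrier's own median move is 0.8 kcal/mol: twice as much or more; none of these numbers says how accurate either level is.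

Here the gap moves by 0.4 kcal/mol, which is within the allowance of 1.0 kcal/mol; the order of the two holds, with the propyl member the lower at B3LYP-D3(BJ)/def2-SVP as at ωB97M-V/def2-TZVP.

How often such an estimate holds was counted on some computed cases of the class; for further cases it may hold less often.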